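Notes on the drawing: in `FC(F)(F)[C:4]#[N+:3][S-:9].CCN(C)[C:8]#[N:2]>>CCN(C)[c:8]1[s:9][n:3][c:4](C(F)(F)F)[n:2]1` C4 of one reactant carries a trifluoromethyl group, and C8 of the other carries an amino nitrogen with one ethyl and one methyl group on it. As drawn, from left to right, this step is a 1,3-dipolar cycloaddition of a nitrile sulfide to a nitrile. The nitrile sulfide is a chain of C4, N3 and S9, with a triple bond between C4 and N3, a formal plus charge on N3 and a formal minus charge on S9. The nitrile has its triple bond between N2 and C8, with N2 as the terminal atom. The product is one neutral molecule with a single five-membered ring, made of one sulfur, two nitrogens and two carbons. C4-N2 forms, a new bond between the carbon of the nitrile sulfide and the nitrogen of the nitrile. S9-C8 is the other new bond, joining the sulfur end to the nitrile carbon. The ring reads S9, N3, C4, N2, C8 and closes back on S9. No bond drawn on the reactant side is gone on the product side. C4-N3 and N2-C8 are drawn triple on the reactant side and stand as ring bonds on the product side. The formal charges on N3 and S9 are absent from the product as drawn. Electronic energies in the gas phase are used throughout; each reaction energy is taken between the separate, relaxed molecules of the two sides; both levels are run on one set of geometries, from B3LYP-D3(BJ)/def2-SVP. This step's reaction energy reads -71.7 kcal/mol at M06-2X/def2-TZVP and -76.4 kcal/mol at ωB97M-V/def2-TZVP; that is a shift of -4.7 kcal/mol. Among the 61 steps counted for this class, the shift has a median of -5.0 kcal/mol, eight of ten from -5.6 kcal/mol to -4.2 kcal/mol; among those counted, this step lies inside that span. On a further step of the class, the reaction energy at ωB97M-V/def2-TZVP is estimated as the one at M06-2X/def2-TZVP less 5.0 kcal/mol; the margin is 0.8 kcal/mol, that span's farthest reach from its median; it is the shift's spread that the margin measures: how near either level comes to the true value is another matter. This step by the rule: -71.7 kcal/mol less 5.0 kcal/mol comes to -76.7 kcal/mol; at ωB97M-V/def2-TZVP the calculation gives -76.4 kcal/mol; the difference, 0.3 kcal/mol, is inside the margin.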